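Question: how high is the barrier of the step drawn below, and by how much does that number differ from one level of theory to another?

In `CC(C)[C:1](=[O:9])[CH2:3][B:6]1OCCCO1>>CC(C)[C:1]([O:9][B:6]1OCCCO1)=[CH2:3]`, the carbonyl carbon C1 carries O9 and an isopropyl group, and its remaining neighbour is the methylene carbon C3. C3 carries the boron atom B6. B6 is a member of a six-membered ring that also holds two oxygens and three carbons. Read from the drawing, B6-O9 forms and B6-C3 breaks, while C3-C1 rises to a double bond and C1-O9 drops to a single bond.

The step drawn here, read from left to right, is a 1,3-shift of boron from carbon to oxygen in an alpha-boryl ketone.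

The saddle point and the minima on both sides were optimised at B3LYP-D3(BJ)/def2-SVP in the gas phase, and every other level here is a single point on those structures. How high does the saddle point stand, where does the product lie, and what does each further level give?

Unless something else is named, an energy here is an electronic energy at B3LYP-D3(BJ)/def2-SVP in the gas phase and a barrier is counted from the reactant at its lowest located minimum. The calculation gives a barrier that comes to 28.3 kcal/mol in electronic energy above the reactant at its lowest located minimum at B3LYP-D3(BJ)/def2-SVP in the gas phase. From reactant to product, the step has a -10.3 kcal/mol reaction energy in electronic energy between the reactant and the product, each at its lowest located minimum at B3LYP-D3(BJ)/def2-SVP in the gas phase.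

The def2-SVP basis set stays in place for the next three levels, beginning with B3LYP/def2-SVP. Here the step has a barrier that comes to 28.2 kcal/mol in electronic energy above the reactant at its lowest located minimum at B3LYP/def2-SVP//B3LYP-D3(BJ)/def2-SVP in the gas phase. Its energy balance is a -10.3 kcal/mol reaction energy in electronic energy between the reactant and the product, each at its lowest located minimum at B3LYP/def2-SVP//B3LYP-D3(BJ)/def2-SVP in the gas phase. In electronic energy in the gas phase, the change from B3LYP-D3(BJ)/def2-SVP to B3LYP/def2-SVP//B3LYP-D3(BJ)/def2-SVP moves the barrier, counted from the reactant at its lowest located minimum, by 0.1 kcal/mol: the two values count as about the same.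

What does PBE0-D3(BJ)/def2-SVP give? The step now has a barrier that comes to 25.4 kcal/mol in electronic energy above the reactant at its lowest located minimum at PBE0-D3(BJ)/def2-SVP//B3LYP-D3(BJ)/def2-SVP in the gas phase. Its energy balance is a -8.4 kcal/mol reaction energy in electronic energy between the reactant and the product, each at its lowest located minimum at PBE0-D3(BJ)/def2-SVP//B3LYP-D3(BJ)/def2-SVP in the gas phase. In electronic energy in the gas phase, the change from B3LYP-D3(BJ)/def2-SVP to PBE0-D3(BJ)/def2-SVP//B3LYP-D3(BJ)/def2-SVP lowers the barrier, counted from the reactant at its lowest located minimum, by 2.9 kcal/mol.

What does ωB97X-D/def2-SVP give? On those same geometries the calculation yields a barrier that comes to 27.5 kcal/mol in electronic energy above the reactant at its lowest located minimum at ωB97X-D/def2-SVP//B3LYP-D3(BJ)/def2-SVP in the gas phase. For the whole step it yields a -8.2 kcal/mol reaction energy in electronic energy between the reactant and the product, each at its lowest located minimum at ωB97X-D/def2-SVP//B3LYP-D3(BJ)/def2-SVP in the gas phase. In electronic energy in the gas phase, the change from B3LYP-D3(BJ)/def2-SVP to ωB97X-D/def2-SVP//B3LYP-D3(BJ)/def2-SVP moves the barrier, counted from the reactant at its lowest located minimum, by 0.8 kcal/mol: the two values count as about the same.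

What happens when the basis set changes? B3LYP-D3(BJ)/def2-TZVP keeps the functional of the geometry's own level. The step has a barrier that comes to 30.6 kcal/mol in electronic energy above the reactant at its lowest located minimum at B3LYP-D3(BJ)/def2-TZVP//B3LYP-D3(BJ)/def2-SVP in the gas phase. Reactant and product are separated by a -9.5 kcal/mol reaction energy in electronic energy between the reactant and the product, each at its lowest located minimum at B3LYP-D3(BJ)/def2-TZVP//B3LYP-D3(BJ)/def2-SVP in the gas phase. In electronic energy in the gas phase, the change from B3LYP-D3(BJ)/def2-SVP to B3LYP-D3(BJ)/def2-TZVP//B3LYP-D3(BJ)/def2-SVP raises the barrier, counted from the reactant at its lowest located minimum, by 2.3 kcal/mol.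

What does the last level, M06-2X/6-311+G(d,p), give? The calculation arrives at a barrier that comes to 27.8 kcal/mol in electronic energy above the reactant at its lowest located minimum at M06-2X/6-311+G(d,p)//B3LYP-D3(BJ)/def2-SVP in the gas phase. Between the two ends of the step stands a -10.2 kcal/mol reaction energy in electronic energy between the reactant and the product, each at its lowest located minimum at M06-2X/6-311+G(d,p)//B3LYP-D3(BJ)/def2-SVP in the gas phase. In electronic energy in the gas phase, the change from B3LYP-D3(BJ)/def2-SVP to M06-2X/6-311+G(d,p)//B3LYP-D3(BJ)/def2-SVP moves the barrier, counted from the reactant at its lowest located minimum, by 0.5 kcal/mol: the two values count as about the same.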